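`O=[C:8]1[CH:5]=[C:3](Oc2ccccc2)[C@H:4]1F`

The drawn reactant is a four-membered ring. Fluorine sits on C4, the one saturated carbon of that ring. C3, bonded to C4, carries a phenoxy group and shares the ring double bond with C5. C8 carries the carbonyl oxygen and is bonded to both C4 and C5. The step runs as `O=[C:8]1[CH:5]=[C:3](Oc2ccccc2)[C@H:4]1F>>O=[C:8]=[CH:5]/[C:3](Oc1ccccc1)=[CH:4]\F`. The step drawn here, read from left to right, is an electrocyclic ring opening of a cyclobutenone to a vinylketene. C8-C4 breaks, C8-C5 rises to a double bond, C3-C4 rises to a double bond, and C5-C3 drops to a single bond.

The forecaster reasoned that fluorine would rotate inward on the way to the drawn product. The forecaster judged this motion to be the disfavored mode. The forecaster argued that it would push the fluorine lone pairs against the developing pi system of the breaking bond. That should raise the barrier over the parent value. The forecaster thought that moving fluorine from a saturated carbon onto a vinyl carbon would cost energy. It reasoned that the ketene would only partly repay the lost conjugation of the cyclic enone. It concluded that the path would be clearly endothermic.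

The question now is how high the saddle point stands, and the answer depends on what is quoted as the barrier. Energies are given in electronic energy at ωB97M-V/def2-TZVP//B3LYP-D3(BJ)/def2-SVP in the gas phase, unless something else is named, and a barrier is counted from the reactant at its lowest located minimum. For this opening, the calculation gives a 34.1 kcal/mol barrier in electronic energy above the reactant at its lowest located minimum at ωB97M-V/def2-TZVP//B3LYP-D3(BJ)/def2-SVP in the gas phase. As to the height of the climb, the blind forecast of 36.0 kcal/mol for the barrier in electronic energy above the reactant at its lowest located minimum at ωB97M-V/def2-TZVP//B3LYP-D3(BJ)/def2-SVP in the gas phase was 1.9 kcal/mol too high, which counts as a hit.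

The other kinds of energy can now be taken in turn, beginning from that bare electronic value. Zero-point energy is the vibrational energy that a molecule keeps even in its lowest vibrational state. With that term included, the step has a 32.2 kcal/mol barrier in electronic energy with zero-point energy above the reactant at its lowest located minimum at ωB97M-V/def2-TZVP//B3LYP-D3(BJ)/def2-SVP in the gas phase. Going from electronic energy to electronic energy with zero-point energy at B3LYP-D3(BJ)/def2-SVP in the gas phase lowers the barrier, counted from the reactant at its lowest located minimum, by 1.9 kcal/mol. Enthalpy comes next, as a 32.3 kcal/mol barrier in enthalpy above the reactant at its lowest located minimum at ωB97M-V/def2-TZVP//B3LYP-D3(BJ)/def2-SVP in the gas phase. Going from electronic energy to enthalpy at B3LYP-D3(BJ)/def2-SVP in the gas phase lowers the barrier, counted from the reactant at its lowest located minimum, by 1.8 kcal/mol. The step then shows a 32.0 kcal/mol barrier in free energy (harmonic, 1 atm) above the reactant at its lowest located minimum at ωB97M-V/def2-TZVP//B3LYP-D3(BJ)/def2-SVP in the gas phase. Going from electronic energy to free energy (harmonic, 1 atm) at B3LYP-D3(BJ)/def2-SVP in the gas phase lowers the barrier, counted from the reactant at its lowest located minimum, by 2.0 kcal/mol. The treatment of the low modes brings a 32.1 kcal/mol barrier in free energy (low modes after Grimme, 1 atm) above the reactant at its lowest located minimum at ωB97M-V/def2-TZVP//B3LYP-D3(BJ)/def2-SVP in the gas phase. A change of standard state brings a 32.0 kcal/mol barrier in free energy (harmonic, 1 M) above the reactant at its lowest located minimum at ωB97M-V/def2-TZVP//B3LYP-D3(BJ)/def2-SVP in the gas phase. With both changes in place, the step has a 32.1 kcal/mol barrier in free energy (low modes after Grimme, 1 M) above the reactant at its lowest located minimum at ωB97M-V/def2-TZVP//B3LYP-D3(BJ)/def2-SVP in the gas phase.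

The structures can also stay fixed while the method changes. Keeping the structures of the saddle point and of the minima on both sides as B3LYP-D3(BJ)/def2-SVP gave them, the barrier in electronic energy above the reactant at its lowest located minimum in the gas phase is 31.9 kcal/mol at B3LYP-D3(BJ)/def2-SVP, 33.1 kcal/mol at B3LYP/6-31G(d), 35.6 kcal/mol at M06-2X/6-31G(d), 33.6 kcal/mol at M06-2X/def2-TZVP and 34.1 kcal/mol at ωB97M-V/def2-TZVP. Taken one at a time, going from B3LYP-D3(BJ)/def2-SVP to B3LYP/6-31G(d)//B3LYP-D3(BJ)/def2-SVP, in electronic energy in the gas phase, raises the barrier, counted from the reactant at its lowest located minimum, by 1.2 kcal/mol. Going from B3LYP-D3(BJ)/def2-SVP to M06-2X/6-31G(d)//B3LYP-D3(BJ)/def2-SVP, in electronic energy in the gas phase, raises the barrier, counted from the reactant at its lowest located minimum, by 3.7 kcal/mol. Going from B3LYP-D3(BJ)/def2-SVP to M06-2X/def2-TZVP//B3LYP-D3(BJ)/def2-SVP, in electronic energy in the gas phase, raises the barrier, counted from the reactant at its lowest located minimum, by 1.8 kcal/mol.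

That leaves the product side of the step. The path ends with a reaction energy of 4.1 kcal/mol in electronic energy between the minima at the two ends of the path at ωB97M-V/def2-TZVP//B3LYP-D3(BJ)/def2-SVP in the gas phase. The same path shows a reaction energy of -0.1 kcal/mol in electronic energy between the minima at the two ends of the path at B3LYP-D3(BJ)/def2-SVP in the gas phase. The opening also has a reaction energy of 2.4 kcal/mol in electronic energy between the separate, relaxed molecules of the two sides at ωB97M-V/def2-TZVP//B3LYP-D3(BJ)/def2-SVP in the gas phase. The blind forecast of 13.0 kcal/mol for the reaction energy in electronic energy between the separate, relaxed molecules of the two sides at ωB97M-V/def2-TZVP//B3LYP-D3(BJ)/def2-SVP in the gas phase was 10.6 kcal/mol too high.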